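`COC(=O)OC(C)(C)[C:7]#[CH:3].C1CO[BH:4]O1`

Start from the two partners. The alkyne has a terminal carbon, C3, that carries one hydrogen. Its other carbon, C7, is bonded to a carbon bearing two methyl groups and an oxygen, and that oxygen belongs to a methyl carbonate group. The other partner is a five-membered ring made of two carbons, two oxygens and a boron. In that ring B4 stands between the two oxygens and carries H4.

The reaction as drawn: `COC(=O)OC(C)(C)[C:7]#[CH:3].C1CO[BH:4]O1>>COC(=O)OC(C)(C)[C:7](=[CH2:3])[B:4]1OCCO1`

As drawn, from left to right, this step is a hydroboration of an alkyne by a free monomeric borane, boron and hydrogen adding to one side over four centres.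

Two bonds form, C7-B4 and C3-H4, and B4-H4 breaks. C7-C3 is drawn triple on the left and double on the right. Boron ends up on C7, next to the carbon with the two methyl groups, and H4 ends up on C3.

So there is one saddle point to think about. How high is it? And what happens to that number when I change the kind of energy, or the level, while keeping the same geometries?

First, my reference for these notes: the setting, unless another is named: electronic energy, ωB97M-V/def2-TZVP//B3LYP-D3(BJ)/def2-SVP, the gas phase, with a barrier measured from the separated molecules.

For this saddle point the calculation has a 29.6 kcal/mol barrier above the separated molecules, in electronic energy at ωB97M-V/def2-TZVP//B3LYP-D3(BJ)/def2-SVP in the gas phase.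

Now the kinds of energy, in order. Adding the zero-point term gives a 30.1 kcal/mol barrier above the separated molecules, in electronic energy with zero-point energy at ωB97M-V/def2-TZVP//B3LYP-D3(BJ)/def2-SVP in the gas phase. As a shift, going from electronic energy to electronic energy with zero-point energy at B3LYP-D3(BJ)/def2-SVP in the gas phase moves the barrier, counted from the separated molecules, by 0.5 kcal/mol: the two values count as about the same.

The enthalpy of activation is the enthalpy of the transition state minus that of the separated molecules, with zero-point and thermal corrections and the pressure-volume term included on top of the electronic energy.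

Enthalpy comes out as a 29.4 kcal/mol barrier above the separated molecules, in enthalpy at ωB97M-V/def2-TZVP//B3LYP-D3(BJ)/def2-SVP in the gas phase. As a shift, going from electronic energy to enthalpy at B3LYP-D3(BJ)/def2-SVP in the gas phase moves the barrier, counted from the separated molecules, by 0.2 kcal/mol: the two values count as about the same.

Free energy is the next kind, with a 44.0 kcal/mol barrier above the separated molecules, in free energy (harmonic, 1 atm) at ωB97M-V/def2-TZVP//B3LYP-D3(BJ)/def2-SVP in the gas phase. Its shift: going from electronic energy to free energy (harmonic, 1 atm) at B3LYP-D3(BJ)/def2-SVP in the gas phase raises the barrier, counted from the separated molecules, by 14.4 kcal/mol.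

Swapping the treatment of the low modes gives a 43.9 kcal/mol barrier above the separated molecules, in free energy (low modes after Grimme, 1 atm) at ωB97M-V/def2-TZVP//B3LYP-D3(BJ)/def2-SVP in the gas phase. Here going from electronic energy to free energy (low modes after Grimme, 1 atm) at B3LYP-D3(BJ)/def2-SVP in the gas phase raises the barrier, counted from the separated molecules, by 14.3 kcal/mol.

Swapping the standard state gives a 42.2 kcal/mol barrier above the separated molecules, in free energy (harmonic, 1 M) at ωB97M-V/def2-TZVP//B3LYP-D3(BJ)/def2-SVP in the gas phase. Here going from electronic energy to free energy (harmonic, 1 M) at B3LYP-D3(BJ)/def2-SVP in the gas phase raises the barrier, counted from the separated molecules, by 12.6 kcal/mol.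

With both swaps in place the saddle point stands at a 42.0 kcal/mol barrier above the separated molecules, in free energy (low modes after Grimme, 1 M) at ωB97M-V/def2-TZVP//B3LYP-D3(BJ)/def2-SVP in the gas phase. The matching shift: going from electronic energy to free energy (low modes after Grimme, 1 M) at B3LYP-D3(BJ)/def2-SVP in the gas phase raises the barrier, counted from the separated molecules, by 12.4 kcal/mol.

Back to bare electronic energy, now with the functional as the thing I vary. Side by side, with the saddle point and the minima on both sides kept as optimised at B3LYP-D3(BJ)/def2-SVP, the barrier in electronic energy above the separated molecules in the gas phase comes to 25.3 kcal/mol at B3LYP-D3(BJ)/def2-SVP, 19.3 kcal/mol at PBE0-D3(BJ)/def2-SVP, 30.1 kcal/mol at ωB97X-D/6-311+G(d,p) and 29.6 kcal/mol at ωB97M-V/def2-TZVP.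

Against the level of the geometry, going from B3LYP-D3(BJ)/def2-SVP to PBE0-D3(BJ)/def2-SVP//B3LYP-D3(BJ)/def2-SVP, in electronic energy in the gas phase, lowers the barrier, counted from the separated molecules, by 6.0 kcal/mol. On the same footing, going from B3LYP-D3(BJ)/def2-SVP to ωB97X-D/6-311+G(d,p)//B3LYP-D3(BJ)/def2-SVP, in electronic energy in the gas phase, raises the barrier, counted from the separated molecules, by 4.8 kcal/mol.

Where does the step lead? It leads to `C=C(B1OCCO1)C(C)(C)OC(=O)OC`.

The path has a reaction energy that comes to -43.7 kcal/mol between the minima at the two ends of the path, in electronic energy at B3LYP-D3(BJ)/def2-SVP in the gas phase.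

The step has a reaction energy that comes to -42.3 kcal/mol between the minima at the two ends of the path, in electronic energy at ωB97M-V/def2-TZVP//B3LYP-D3(BJ)/def2-SVP in the gas phase.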